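I look at the two reactants as drawn. In channel 2 they carry these labels: `O=C[CH:7]=[CH2:10]` and `C=[CH:5][CH3:4]`. The first has an aldehyde group sitting next to a carbon-carbon double bond. The second has a methyl group sitting on a double bond. What can these two do with each other? I have two channels to weigh.

I take channel 2 as the opening case. The whole step is `O=C[CH:7]=[CH2:10].C=[CH:5][CH3:4]>>C=[C:5]=[CH2:4].O=C[CH2:7][CH3:10]`. Two hydrogens change partner. C4-H4 breaks at the methyl carbon, and C5-H5 breaks at the vinylic carbon beside it. H4-C10 forms at the terminal methylene carbon, and H5-C7 forms at the carbon next to the aldehyde group. C4-C5 rises to a double bond. C7-C10 drops to a single bond. The reacting atoms form a ring of six atoms. The products are `C=C=C` and `CCC=O`.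

Now channel 1, with its own labels: `C=[CH:7][CH:1]=O.C[CH:5]=[CH2:8]>>C=[CH:7][CH2:8][CH:5](C)[CH:1]=O`. Here C1 is the aldehyde carbon and C7 its vinyl neighbour. C1-C7 breaks. C5-C1 forms at the methyl-bearing carbon, and C8-C7 forms at the methylene carbon. C5-C8 drops to a single bond. The reacting atoms form a ring of four atoms. One molecule results, `C=CCC(C)C=O`.

What would one say without numbers? The forecaster reasoned that channel 1 must sever a strong carbon-carbon single bond while two new ones form in a four-centre arrangement. It reasoned that such an arrangement would suffer from poor overlap and heavy distortion. The forecaster thought that the six-membered hydrogen transfer would be better overlapped, and that the aldehyde group would welcome a hydride-like hydrogen at the terminal carbon. It expected a cost from making a cumulene and from breaking a vinylic bond to hydrogen. The forecaster expected that channel 2 would have the lower barrier.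

I check the saddle points. A word on terms: by bond order is meant the Wiberg bond order in the IAO basis, at B3LYP-D3(BJ)/def2-SVP on the data set's geometries. For the hydrogen at the methyl end, C4-H4 has made 68% of its change in bond order at the transition state of channel 2, and H4-C10 has made 67% of its change in bond order. For the other hydrogen, C5-H5 has made 42% of its change in bond order, and H5-C7 has made 40% of its change in bond order. I set the two breaking bonds side by side: at the transition state of channel 2, C4-H4 is further along than C5-H5. Over the whole ring, on average the four forming and breaking bonds stand at 54% of their change in bond order at the transition state of channel 2.

I turn to the four-membered ring. There C5-C1 has made 71% of its change in bond order at the transition state of channel 1, and C8-C7 has made 42% of its change in bond order. For the breaking bond, C1-C7 has made 31% of its change in bond order. On the two new bonds: C5-C1 is further along than C8-C7 at the transition state of channel 1. On evenness, the synchronicity at the transition state of channel 2, 0.84, is larger than that at the transition state of channel 1, 0.76. On position, the transition state is central in both channels.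

Now I need energies. My convention: unless something else is named, an energy here is an electronic energy at B3LYP-D3/TZVP in the gas phase, and a barrier is counted from the separate reactants, each as the data set optimised it on its own. The energies are the RGD1 data set's own, at B3LYP-D3/TZVP; the set assigned each saddle point to its reaction with a trained classifier and reports no path followed from any of them at a DFT level; bond orders and charges are ours, at B3LYP-D3(BJ)/def2-SVP on the data set's geometries. On the barriers, the blind forecast that channel 2 would have the lower barrier holds: the barrier in electronic energy at B3LYP-D3/TZVP in the gas phase (above the separate reactants, each as the data set optimised it on its own) on channel 1, 65.4 kcal/mol, is higher than that on channel 2, 53.1 kcal/mol. The calculation gives the gap: the barrier in electronic energy at B3LYP-D3/TZVP in the gas phase (above the separate reactants, each as the data set optimised it on its own) of channel 2 lies 12.3 kcal/mol below that of channel 1. On its size, the blind forecast of 15.0 kcal/mol for the gap by which channel 2 would lie below the other, both barriers taken in electronic energy at B3LYP-D3/TZVP in the gas phase (above the separate reactants, each as the data set optimised it on its own), came out 2.7 kcal/mol too large. On the product sides, the reaction energy in electronic energy at B3LYP-D3/TZVP in the gas phase (between the molecules of the two sides, each as the data set optimised it on its own) on channel 2, 10.6 kcal/mol, is higher than that on channel 1, -18.2 kcal/mol. My verdict on the fork: channel 2 is favoured over channel 1, of the channels that the data set holds from this reactant.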